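Here is what we have on the board: `CS[C@H]1[C@H](C)[C@@H:6]2[CH:7]=[CH:4][C@H:9]1[C:8](=O)[O:2]2>>O=[C:8]=[O:2].CS[C@H]1[C@H](C)[CH:6]=[CH:7][CH:4]=[CH:9]1`. Let us look at what sits on the reacting atoms. C6 carries O2 and C9 carries C8, and O2 and C8 are joined to each other, with a carbonyl oxygen on C8, so an ester bridge of two atoms spans the ring from C6 to C9. C6 and C9 are the two bridgeheads, and the double bond between C4 and C7 links them on the other side. The neighbour of C9 in the six-membered carbon ring bears the methylthio group. The neighbour of C6 bears the methyl group. Both groups stand one atom away from the bridgeheads, on saturated ring carbons.

Now we compare the two sides of the arrow. C9-C8 and C6-O2 break. C4-C7 drops to a single bond, C9-C4 and C7-C6 rise to double bonds, and O2-C8 rises to a double bond. That leaves carbon dioxide and a ring with two conjugated double bonds.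

The step drawn here, read from left to right, is a retro-Diels-Alder loss of carbon dioxide from the bicyclic adduct of a 2-pyrone and an alkene.

What would we expect from the structures alone? The forecaster reasoned that the conjugated diene taking shape should stabilise the transition state. It thought that the ester bridge would offer good leaving-group character. The forecaster assumed that the two ring substituents would lower the barrier relative to an unsubstituted case. For the overall energy, the forecaster argued that forming carbon dioxide would pay for the two single bonds broken. It expected a conjugated diene in place of an isolated alkene to help as well, and it concluded that the step should run downhill in electronic energy.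

Now we need a convention for the energies: the level is ωB97M-V/def2-TZVP//B3LYP-D3(BJ)/def2-SVP in the gas phase, the energies are given in electronic energy and a barrier is counted from the reactant at its lowest located minimum, unless something else is named. The climb comes out as a barrier of 39.0 kcal/mol in electronic energy above the reactant at its lowest located minimum at ωB97M-V/def2-TZVP//B3LYP-D3(BJ)/def2-SVP in the gas phase.

The blind forecast of 31.0 kcal/mol for the barrier in electronic energy above the reactant at its lowest located minimum at ωB97M-V/def2-TZVP//B3LYP-D3(BJ)/def2-SVP in the gas phase lies 8.0 kcal/mol under the calculated value.

Where does the count begin? The path also has a minimum at its reactant end, a starting point of its own. Counting from it, we have a barrier of 39.2 kcal/mol in electronic energy above the minimum at the reactant end of the path at ωB97M-V/def2-TZVP//B3LYP-D3(BJ)/def2-SVP in the gas phase.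

Next we keep the geometries and vary the level. The barrier in electronic energy above the reactant at its lowest located minimum in the gas phase, always with the saddle point and the minima on both sides as optimised at B3LYP-D3(BJ)/def2-SVP, comes to 32.2 kcal/mol at B3LYP-D3(BJ)/def2-SVP, 29.8 kcal/mol at B3LYP-D3(BJ)/def2-TZVP, 39.7 kcal/mol at ωB97X-D/def2-SVP, 37.6 kcal/mol at ωB97X-D/def2-TZVP and 39.0 kcal/mol at ωB97M-V/def2-TZVP.

We can also read these as shifts against the level of the geometry. One shift changes the basis set alone: with B3LYP-D3(BJ)/def2-SVP as the reference, B3LYP-D3(BJ)/def2-TZVP//B3LYP-D3(BJ)/def2-SVP gives a barrier, counted from the reactant at its lowest located minimum, that is 2.4 kcal/mol lower, in electronic energy in the gas phase. Another changes the functional alone: with B3LYP-D3(BJ)/def2-SVP as the reference, ωB97X-D/def2-SVP//B3LYP-D3(BJ)/def2-SVP gives a barrier, counted from the reactant at its lowest located minimum, that is 7.5 kcal/mol higher, in electronic energy in the gas phase. A third changes both: with B3LYP-D3(BJ)/def2-SVP as the reference, ωB97X-D/def2-TZVP//B3LYP-D3(BJ)/def2-SVP gives a barrier, counted from the reactant at its lowest located minimum, that is 5.4 kcal/mol higher, in electronic energy in the gas phase.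

Where does the step lead? The path ends with a reaction energy of -4.5 kcal/mol in electronic energy between the minima at the two ends of the path at ωB97M-V/def2-TZVP//B3LYP-D3(BJ)/def2-SVP in the gas phase. The geometry's own level has a reaction energy of -8.1 kcal/mol in electronic energy between the minima at the two ends of the path at B3LYP-D3(BJ)/def2-SVP in the gas phase. The separated products come with a reaction energy of -3.0 kcal/mol in electronic energy between the separate, relaxed molecules of the two sides at ωB97M-V/def2-TZVP//B3LYP-D3(BJ)/def2-SVP in the gas phase.

The blind forecast of -13.0 kcal/mol for the reaction energy in electronic energy between the separate, relaxed molecules of the two sides at ωB97M-V/def2-TZVP//B3LYP-D3(BJ)/def2-SVP in the gas phase lies 10.0 kcal/mol under the calculated value.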